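`N[C:9](O)=[O:3].[H]/[N:8]=[C:1](\C)N`

The ring of atoms in which the bonds change has four members at the saddle point: C1, O3, C9 and N8. They belong to two molecules: `N[C:9](O)=[O:3].[H]/[N:8]=[C:1](\C)N>>C[C@:1]1(N)[O:3][C@:9](N)(O)[NH:8]1`. This step is classed by the bonds that change in it: a carbon-nitrogen bond forms, a carbon-oxygen bond forms, a carbon-nitrogen double bond becomes a single bond and a carbon-oxygen double bond becomes a single bond; the other members are steps that start from two molecules, taken from a public data set and computed anew, that share this pattern. In the steps of one class the same bonds change and the same ones share an atom; the members have at most 9 non-hydrogen atoms.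

What are the two molecules? The one on the left is carbamic acid: C9 carries an amino group and a hydroxyl group and is double-bonded to O3. The other is acetamidine: C1 carries a methyl group and an amino group and is double-bonded to N8, and N8 carries one hydrogen.

Which atoms join? The new bonds are N8-C9 and C1-O3, each linking the carbamic acid to the acetamidine. Within the carbamic acid, C9-O3 drops to a single bond; within the acetamidine, C1-N8 drops to a single bond.

What is new in the product? It is a four-membered ring in which O3 and N8 each bridge C1 and C9. C1 now bears the methyl group, an amino group, O3 and N8; C9 bears an amino group, a hydroxyl group, O3 and N8. Both carbons are drawn as stereocentres.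

In this class two molecules meet at the saddle point; its barriers here are measured from the separated molecules, at B3LYP-D3(BJ)/def2-SVP, gas phase, on that level's own geometries and harmonic frequencies. A barrier with zero-point energy is the electronic barrier plus the change in the energy that vibrations retain at absolute zero. A correction of +1.8 kcal/mol leads from this step's barrier of 42.2 kcal/mol in electronic energy to 44.0 kcal/mol with zero-point energy. Four in five of 46 counted steps of the class show a correction from +0.9 kcal/mol to +2.3 kcal/mol, median +1.6 kcal/mol; this step's correction lies inside that range. For a further step of the class: its electronic barrier plus 1.6 kcal/mol, margin 0.7 kcal/mol: enough in at least four of five counted steps. 42.2 kcal/mol plus 1.6 kcal/mol makes 43.8 kcal/mol; computed: 44.0 kcal/mol; the gap, 0.2 kcal/mol, lies inside the margin.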